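The bonds to watch in `C[C:2]#[N+:5][N-:1][C:7](C(F)(F)F)=[C:6](C)[CH3:8]>>C/[CH:2]=[N:5]/[N:1]=[C:7](/C(F)(F)F)[C:6](C)=[CH2:8]` are H8-C8, which breaks, and H8-C2, which forms. Where do those atoms sit? C8 belongs to a methyl group on C6, while C2 carries a methyl group of its own and is bonded to N5. Can you see what else has to change? As drawn, C8-C6 rises to a double bond, C7-N1 rises to a double bond and C6-C7 drops to a single bond, and N5-C2 goes from triple to double. The trifluoromethyl group stays on C7 throughout. The step drawn here, read from left to right, is a [1,6] shift of hydrogen from a methyl group, cis to the dipole on the far carbon of the vinyl group, to the nitrile carbon of an N-vinyl nitrile imine, giving an azine. This shift is one of two rival steps of this nitrile imine, and this calculation does not show it to beat the other, ring closure to a 4H-pyrazole.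

Now you need a saddle point. It was optimised, along with the minima on both sides, at B3LYP-D3(BJ)/def2-SVP, and every other level you meet today is a single point on those structures. Two questions stand open: how high is the barrier, and how far does that number differ from level to level? One convention for you: what follows is electronic energy at B3LYP-D3(BJ)/def2-SVP in the gas phase, with each barrier counted from the reactant at its lowest located minimum, wherever nothing else is named.

What do you get at the level of the optimisation itself? The calculation finds a barrier that comes to 22.1 kcal/mol above the reactant at its lowest located minimum, in electronic energy at B3LYP-D3(BJ)/def2-SVP in the gas phase. For the overall step, you can write down a reaction energy of -18.9 kcal/mol between the reactant and the product, each at its lowest located minimum, in electronic energy at B3LYP-D3(BJ)/def2-SVP in the gas phase.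

Now take the same structures to M06-2X/6-31G(d). Here you read a barrier that comes to 24.3 kcal/mol above the reactant at its lowest located minimum, in electronic energy at M06-2X/6-31G(d)//B3LYP-D3(BJ)/def2-SVP in the gas phase. The overall step comes out with a reaction energy of -22.2 kcal/mol between the reactant and the product, each at its lowest located minimum, in electronic energy at M06-2X/6-31G(d)//B3LYP-D3(BJ)/def2-SVP in the gas phase. And the shift? Going from B3LYP-D3(BJ)/def2-SVP to M06-2X/6-31G(d)//B3LYP-D3(BJ)/def2-SVP, in electronic energy in the gas phase, raises the barrier, counted from the reactant at its lowest located minimum, by 2.2 kcal/mol.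

Keep your eye on the basis set and turn to M06-2X/def2-TZVP. This single point yields a barrier that comes to 25.4 kcal/mol above the reactant at its lowest located minimum, in electronic energy at M06-2X/def2-TZVP//B3LYP-D3(BJ)/def2-SVP in the gas phase. Beside it stands a reaction energy of -21.3 kcal/mol between the reactant and the product, each at its lowest located minimum, in electronic energy at M06-2X/def2-TZVP//B3LYP-D3(BJ)/def2-SVP in the gas phase. What is the shift this time? Going from B3LYP-D3(BJ)/def2-SVP to M06-2X/def2-TZVP//B3LYP-D3(BJ)/def2-SVP, in electronic energy in the gas phase, raises the barrier, counted from the reactant at its lowest located minimum, by 3.3 kcal/mol.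

Next comes a second pair of levels, beginning with PBE0-D3(BJ)/def2-SVP. Write down a barrier that comes to 21.0 kcal/mol above the reactant at its lowest located minimum, in electronic energy at PBE0-D3(BJ)/def2-SVP//B3LYP-D3(BJ)/def2-SVP in the gas phase. With it goes a reaction energy of -18.0 kcal/mol between the reactant and the product, each at its lowest located minimum, in electronic energy at PBE0-D3(BJ)/def2-SVP//B3LYP-D3(BJ)/def2-SVP in the gas phase. Which way does this shift go? Going from B3LYP-D3(BJ)/def2-SVP to PBE0-D3(BJ)/def2-SVP//B3LYP-D3(BJ)/def2-SVP, in electronic energy in the gas phase, lowers the barrier, counted from the reactant at its lowest located minimum, by 1.1 kcal/mol.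

The last stop on those same structures gives you a barrier that comes to 20.6 kcal/mol above the reactant at its lowest located minimum, in electronic energy at PBE0-D3(BJ)/def2-TZVP//B3LYP-D3(BJ)/def2-SVP in the gas phase. The overall step stands at a reaction energy of -19.3 kcal/mol between the reactant and the product, each at its lowest located minimum, in electronic energy at PBE0-D3(BJ)/def2-TZVP//B3LYP-D3(BJ)/def2-SVP in the gas phase. And the final shift? Going from B3LYP-D3(BJ)/def2-SVP to PBE0-D3(BJ)/def2-TZVP//B3LYP-D3(BJ)/def2-SVP, in electronic energy in the gas phase, lowers the barrier, counted from the reactant at its lowest located minimum, by 1.5 kcal/mol.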